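Which of these four alkynes adds to the diazo ester with the smallest barrier, and what else changes from one member to the next?

Let us start with the drawings, before any energy. The diazo partner is `COC(=O)[C:4](C)=[N+:8]=[N-:5]`, and it is identical in all four members. Its carbon C4 carries a methyl group and a methoxycarbonyl group, N8 is the central nitrogen, and N5 is the terminal one. A typical alkyne partner is `CCOC(=O)C[C:7]#[CH:9]`. Here C9 is the terminal carbon with its hydrogen, and C7 is the internal carbon, which bears a methylene group.

Written out for the ethoxycarbonyl member, the reaction is `COC(=O)[C:4](C)=[N+:8]=[N-:5].CCOC(=O)C[C:7]#[CH:9]>>CCOC(=O)C[C:7]1=[CH:9][C@:4](C)(C(=O)OC)[N:8]=[N:5]1`. C4-C9 forms and N5-C7 forms. C4-N8 drops to a single bond, and C7-C9 drops from a triple to a double bond. The reacting atoms C4, N8, N5, C7 and C9 form a ring of five atoms at the transition state.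

What differs between the members? The difference lies in the group on the methylene next to C7. The four alkynes are `C#CCC(=O)OCC` with its ethoxycarbonyl group, `C#CCCC(=O)OC` with its (methoxycarbonyl)methyl group, `C#CCC1OCCO1` with its 1,3-dioxolan-2-yl group and `C#CCc1cccnc1` with its 3-pyridyl group. Two of these groups hold an ester. In the ethoxycarbonyl member the carbonyl carbon is bonded straight to the methylene, and in the (methoxycarbonyl)methyl member a second methylene stands between them. The 1,3-dioxolan-2-yl member puts a carbon with two ring oxygens on the methylene, and the 3-pyridyl member puts a ring of six atoms with one nitrogen there.

What might one guess from that alone? The forecaster reasoned that the group on the methylene would decide the ranking through its pull on the electrons of the triple bond. It argued that an electron-poorer alkyne should react better with this diazo compound. The forecaster expected that the ethoxycarbonyl member would have the lowest barrier, with its carbonyl right on the methylene. Two oxygens on one carbon should withdraw less than a carbonyl, and that would put the 1,3-dioxolan-2-yl member second. The forecaster thought that the carbonyl of the (methoxycarbonyl)methyl member would be diluted by the extra carbon, leaving that member third. The mildly withdrawing ring of the 3-pyridyl member should give the highest barrier.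

Now for the energies. For all that comes, here the level is ωB97M-V/def2-TZVP//B3LYP-D3(BJ)/def2-SVP in the gas phase, energies are told in electronic energy and a barrier is measured from the separated molecules, save where something else is named.

The blind forecast that the barriers would rise in the order the ethoxycarbonyl member, the 1,3-dioxolan-2-yl member, the (methoxycarbonyl)methyl member and the 3-pyridyl member does not hold: in rising order of the barrier in electronic energy above the separated molecules at ωB97M-V/def2-TZVP//B3LYP-D3(BJ)/def2-SVP in the gas phase: the 3-pyridyl member, 15.8 kcal/mol; the ethoxycarbonyl member, 17.6 kcal/mol, and the (methoxycarbonyl)methyl member, 18.2 kcal/mol, and the 1,3-dioxolan-2-yl member, 18.5 kcal/mol, about the same.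

Across the four members the calculation gives a range of 2.7 kcal/mol between the lowest and the highest value of the barrier in electronic energy above the separated molecules at ωB97M-V/def2-TZVP//B3LYP-D3(BJ)/def2-SVP in the gas phase in the series.

Which other quantity changes from member to member? Take the reaction energy.

In rising order of the reaction energy in electronic energy between the separate, relaxed molecules of the two sides at ωB97M-V/def2-TZVP//B3LYP-D3(BJ)/def2-SVP in the gas phase: the ethoxycarbonyl member, -51.7 kcal/mol; the 3-pyridyl member, -50.6 kcal/mol, and the 1,3-dioxolan-2-yl member, -50.5 kcal/mol, about the same; the (methoxycarbonyl)methyl member, -49.4 kcal/mol.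

The transition states are the next place to look, and one convention goes with them: the bond orders are of Wiberg's kind, in the IAO basis, at B3LYP-D3(BJ)/def2-SVP.

The transition state is early in all four members.

The forming contacts appear as C4-C9 at 2.19 Å and N5-C7 at 2.27 Å at the transition state of the ethoxycarbonyl member and C4-C9 at 2.21 Å and N5-C7 at 2.28 Å at the transition state of the (methoxycarbonyl)methyl member. The remaining two alkynes give C4-C9 at 2.20 Å and N5-C7 at 2.26 Å at the transition state of the 1,3-dioxolan-2-yl member and C4-C9 at 2.20 Å and N5-C7 at 2.25 Å at the transition state of the 3-pyridyl member.

Turning to bond order, C4-C9 stands at 32% of its change in bond order at the transition state of the ethoxycarbonyl member, and N5-C7 stands at 26% of its change in bond order. Then C4-C9 stands at 30% of its change in bond order at the transition state of the (methoxycarbonyl)methyl member, and N5-C7 stands at 25% of its change in bond order. The optimised structures go on: C4-C9 stands at 31% of its change in bond order at the transition state of the 1,3-dioxolan-2-yl member, and N5-C7 stands at 26% of its change in bond order. And C4-C9 stands at 31% of its change in bond order at the transition state of the 3-pyridyl member, and N5-C7 stands at 26% of its change in bond order.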